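`CO[C:6](=[O:9])[N-:4][N+:2]#[C:5]c1ncco1`

The bond that has to be made is C5-O9, in `CO[C:6](=[O:9])[N-:4][N+:2]#[C:5]c1ncco1>>CO[c:6]1[o:9][c:5](-c2ncco2)[n:2][n:4]1`. The step drawn here, read from left to right, is a ring closure of an N-acyl nitrile imine to a 1,3,4-oxadiazole. The ring closes through the carbonyl oxygen of the alkoxycarbonyl group on nitrogen, not through that group's alkoxy oxygen.

On the left stands `CO[C:6](=[O:9])[N-:4][N+:2]#[C:5]c1ncco1`, an open chain, neutral overall, with a negative charge drawn on N4 and a positive charge drawn on N2. N2 is joined to C5 by a triple bond and to N4 by a single bond. N4 carries the methoxycarbonyl group through C6, whose carbonyl oxygen is O9. C5 carries an oxazole ring, attached through the ring carbon that lies between the oxazole nitrogen and the oxazole oxygen. On the right stands `CO[c:6]1[n:4][n:2][c:5](-c2ncco2)[o:9]1`, with a new five-membered ring made of O9, C5, N2, N4 and C6, and with no formal charges. The new C5-O9 bond is the one bond drawn as formed, and the drawing has no bond that breaks outright. Written with alternating single and double bonds, the ring has C5-N2 as a double bond in place of the triple bond, N4-C6 rises to a double bond, and C6-O9 drops to a single bond. In the product the methoxy group is on C6 and the oxazole ring on C5.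

Reaction energies are differences between the reactant and the product, each at its lowest located minimum; all energies are electronic energies in the gas phase; only the level of the energy changes: the geometries are those of B3LYP-D3(BJ)/def2-SVP. For this step the calculation gives a reaction energy of -22.5 kcal/mol at B3LYP-D3(BJ)/def2-SVP and of -33.1 kcal/mol at ωB97M-V/def2-TZVP; that is a shift of -10.6 kcal/mol. Within the class, over 134 counted steps, the shift has its median at -8.9 kcal/mol; -9.7 kcal/mol to -8.1 kcal/mol holds eight of ten; this step, one of those counted, lies under that span. Given a further step of the class, the estimate of the reaction energy at ωB97M-V/def2-TZVP is the value at B3LYP-D3(BJ)/def2-SVP less 8.9 kcal/mol; the margin is 0.8 kcal/mol, as far as that span reaches from the median; the margin is on the shift between the two levels alone, not on how accurate either level is. This step by the rule: -22.5 kcal/mol less 8.9 kcal/mol comes to -31.4 kcal/mol; the value computed at ωB97M-V/def2-TZVP is -33.1 kcal/mol; the difference, 1.7 kcal/mol, is outside the margin.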